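Bonds to account for in `[CH:5]#[N+:8][S-:4].C[C:6](c1ncco1)=[O:1]>>C[C@:6]1(c2ncco2)[S:4][N:8]=[CH:5][O:1]1`: C5-O1 and S4-C6 have to be made, while C5-N8 and O1-C6 change order and stay connected. As drawn, from left to right, this step is a 1,3-dipolar cycloaddition of a nitrile sulfide to a carbonyl group.

The nitrile sulfide `[CH:5]#[N+:8][S-:4]` is a chain of three heavy atoms. C5 carries one hydrogen and is triple-bonded to N8, N8 carries the formal positive charge, and S4 at the other end carries the formal negative charge. That hydrogen is the only substituent on the chain.

The partner `C[C:6](=[O:1])c1ncco1` is a ketone. Its carbonyl carbon C6 is double-bonded to O1 and carries two groups: a methyl group and a five-membered oxazole ring, attached through the ring carbon that stands between the ring's oxygen and its nitrogen. The oxazole ring is drawn unchanged on both sides of the arrow.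

The two ends of the nitrile sulfide pair with the two ends of the carbonyl group: S4 bonds to C6, and C5 bonds to O1. C5-N8 is triple on the left and double on the right, and O1-C6 drops to a single bond. The sulfur stays attached to the nitrogen, by a link drawn single on both sides. Both formal charges are absent on the product side.

The product `C[C@@:6]1(c2ncco2)[O:1][CH:5]=[N:8][S:4]1` has a new five-membered ring made of C6, S4, N8, C5 and O1. C5 keeps its hydrogen, and C6 is now a stereocentre bearing S4, O1, the methyl group and the oxazole ring.

On geometries from B3LYP-D3(BJ)/def2-SVP throughout: electronic energies in the gas phase, with barriers from the separated molecules. 3.0 kcal/mol at B3LYP-D3(BJ)/def2-SVP, 5.9 kcal/mol at B3LYP-D3(BJ)/def2-TZVP: this step's barrier moves by +2.9 kcal/mol between the two. Over 35 steps of the class, computed alike, that change has a median of +3.3 kcal/mol; its middle eight tenths run from +2.2 kcal/mol to +4.2 kcal/mol: this step lies inside that span. A next step of this class computed alike: its barrier at B3LYP-D3(BJ)/def2-SVP plus the class's median, give or take 1.1 kcal/mol, is what to expect at B3LYP-D3(BJ)/def2-TZVP: it held in eight of ten or more of these steps. On this step itself 3.0 kcal/mol with the median added gives 6.3 kcal/mol, 0.4 kcal/mol from the 5.9 kcal/mol at B3LYP-D3(BJ)/def2-TZVP: within that allowance; taken as it is, the barrier at B3LYP-D3(BJ)/def2-SVP misses that at B3LYP-D3(BJ)/def2-TZVP by 2.9 kcal/mol; this step is itself among the 35 steps counted.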